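How high is the barrier of `Cc1cn(C/C=C\C[N@@H+:4](Cc2ccccc2)[C@@:6](Oc2ccccc2)(OC(C)(C)C)[O-:9])c(=O)[nH]c1=O.c1cc[nH:5][c:8](=[O:7])c1>>Cc1cn(C/C=C\C[N:4](Cc2ccccc2)[C@@:6](Oc2ccccc2)(OC(C)(C)C)[OH:9])c(=O)[nH]c1=O.c1cc[n:5][c:8]([OH:7])c1`, and where do H5 and H4 sit at the saddle point?

The forecaster's first thought was that the pyridone should act as a two-handed shuttle. Let us read the drawing before we follow that thought any further. The change drawn is a proton relay through 2-pyridone which converts a zwitterionic tetrahedral adduct into the neutral form.

In the substrate, N4 bears H4 and a positive charge, and O9 on C6 bears a negative charge. C6 also bears a phenoxy and a tert-butoxy group, and N4 also bears a benzyl group. These groups stand the same on both sides of the arrow. In the pyridone, a six-membered ring, N5 bears H5 and O7 is double-bonded to C8. On the right-hand side, the former H5 sits on O9 and the former H4 sits on O7. So two bonds form, O9-H5 and H4-O7, and two break, N4-H4 and N5-H5.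

Now we can take the forecaster's reasoning in its parts, and then set the numbers beside it one at a time. The forecaster reasoned that an adduct with its charges held apart should be very unstable. Removing that separation should make the step strongly downhill, so the barrier should be small. The forecaster thought that the cost of the pyridone's change of tautomer should count for less than the gain from neutralising the adduct.

Then came the two protons. The forecaster reasoned that O9 was by far the strongest base present and that the pyridone's N5-H5 was fairly acidic. So H5 should move first, with N5-H5 clearly stretched at the transition state. The forecaster expected H4 to hang back because it should move only once negative charge built up on O7. It expected O7 to be approaching H4, with H4-O7 stretched well beyond a finished bond.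

The coordinates and energies rest on a neural network potential, OrbMol v2. Counting starts at the path's first minimum, with gas-phase electronic energy, if nothing else is said; at the start of the path the molecules form one complex.

For this relay the calculation gives a barrier of 7.7 kcal/mol. The blind forecast of 3.0 kcal/mol for the barrier proved 4.7 kcal/mol too low. The step as a whole has a reaction energy of 2.7 kcal/mol from one end of the path to the other, where the products lie together as one complex. At this level, and between those two ends, the step is uphill, so the guess that it would be strongly downhill did not hold. The path was traced from a single starting conformer.

Now to the protons, and to the two pictures that frame the saddle point. The reactant has an N4-H4 separation of 1.04 Å at the path's start and an N5-H5 distance of 1.04 Å at the start of the path. On the product side, the computed structure has O9-H5 of length 1.00 Å at the path's end and an H4-O7 distance of 1.00 Å at the end of the path.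

Begin with H4, the proton on N4. The saddle point has N4-H4 at 1.20 Å at the saddle point and an H4-O7 distance of 1.31 Å at the saddle point. The forecast of 1.45 Å for H4-O7 ended up 0.14 Å too long.

Wiberg bond orders stem from GFN2-xTB. For H4, the computed structure shows an N4-H4 bond order of 0.54 at the saddle and an H4-O7 bond order of 0.34. The carbon-oxygen bonds at O9 and O7 show a C6-O9 bond order of 1.07 and an O7-C8 bond order of 1.30.

That leaves H5, the proton that comes from N5. Its two bonds show an O9-H5 bond order of 0.68 and an N5-H5 bond order of 0.17. Its distances in that same structure are an O9-H5 distance of 1.04 Å at the saddle point and an N5-H5 distance of 1.56 Å at the saddle. The guess of 1.25 Å for N5-H5 came out 0.31 Å too short. The potential approximates ωB97M-V/def2-TZVPD. To match DFT on like steps, the energy of the saddle point was lowered by three tenths of a kcal/mol.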